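The bonds that have to be made and broken are those between the labelled atoms of `[cH:7]1[cH:9][n:3][n:8][cH:6][n:10]1.COC(=O)[CH:11]=[CH2:5]>>COC(=O)[C@H:11]1[C@H:9]2[CH:7]=[N:10][C@H:6]([N:8]=[N:3]2)[CH2:5]1`. The step drawn here, read from left to right, is a Diels-Alder reaction of an azine with an alkene or allene. The azine, `[cH:7]1[cH:9][n:3][n:8][cH:6][n:10]1`, is a six-membered ring of three carbons, C6, C7 and C9, and three nitrogens, N3, N8 and N10. The alkene, `[CH2:5]=[CH:11]C(=O)OC`, is methyl acrylate, with C11 and C5 as its two double-bonded carbons. Two bonds are new on the product side: C9-C11 and C6-C5. C9 and C6 each carry one hydrogen, and two ring atoms lie between them in either direction round the ring. C11 carries the ester group and one hydrogen; C5 is a methylene end. No bond of either reactant is gone outright. Among the old bonds, C11-C5 drops to a single bond, and in the ring of the azine C9-N3, N8-C6, C7-C9 and C6-N10 each drop to a single bond, while N3-N8 rises to a double bond and C7-N10 rises to a double bond. The product, `COC(=O)[C@@H:11]1[CH2:5][C@@H:6]2[N:10]=[CH:7][C@H:9]1[N:3]=[N:8]2`, holds every atom of both reactants in one bicyclic molecule: two bridgehead carbons are linked by three bridges of two atoms each. C9 and C6 are these bridgeheads, and the bridges are N3-N8, C7-N10 and C11-C5. C9, C6 and C11 are stereocentres as drawn. Everything here is at B3LYP-D3(BJ)/def2-SVP in the gas phase, the geometries and harmonic frequencies too; throughout this class two molecules become one; a reaction energy here is the product side's energy less the reactant side's, taken between the separate, relaxed molecules of the two sides; each species counts as an ideal gas at 1 atm, 298.15 K. The electronic reaction energy of this step, -15.1 kcal/mol, becomes 2.4 kcal/mol in free energy: the correction amounts to +17.5 kcal/mol. By itself the entropy term is +14.5 kcal/mol: of two molecules' translation and rotation only one molecule's is left in the product; the rest of the correction, +3.0 kcal/mol, is zero-point energy and thermal enthalpy. For the 22,021 computed steps of whatever class in which two molecules become one, the largest with 28 non-hydrogen atoms, the median of the corrections is +18.1 kcal/mol and four in five fall between +16.1 kcal/mol and +19.7 kcal/mol; without a class to go by, the estimate is the electronic reaction energy plus 18.1 kcal/mol, give or take 2.0 kcal/mol. That margin comes from the classes counted, most of them cycloadditions, and does not hold for every class: many steps that join two molecules add only about 15 kcal/mol. The 586 steps counted for this class have their median correction at +18.7 kcal/mol, and four in five of the corrections lie between +17.4 kcal/mol and +20.2 kcal/mol; the step told here stands inside that range. To estimate the reaction energy in free energy of a further step of this class, add 18.7 kcal/mol to its electronic reaction energy and allow 1.5 kcal/mol (how far that range reaches from its median); it is the correction's spread that the margin measures: how accurate the reaction energy is at this level is another matter. The coarser rule, worked on this step, gives 3.0 kcal/mol where the calculation has 2.4 kcal/mol: 0.6 kcal/mol apart, inside the coarser rule's margin of 2.0 kcal/mol. Worked with the class's median, -15.1 kcal/mol plus 18.7 kcal/mol comes to 3.6 kcal/mol, 1.2 kcal/mol from the computed 2.4 kcal/mol, inside the class's margin of 1.5 kcal/mol; the nearer estimate is the coarser one. For steps of this kind the more reliable ωB97M-V/def2-TZVP puts the electronic reaction energy about 4 kcal/mol lower than B3LYP-D3(BJ)/def2-SVP does, which would make it about -19 kcal/mol for this step. In free energy that makes about -2 kcal/mol, which is downhill, not uphill.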